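I start with what is drawn. Both reactants, `O=[S:3]1(=O)[CH2:2][CH:8]=[CH:4][C@@H:9]1c1cccc(F)c1` and `O=[S:3]1(=O)[CH2:2][CH:8]=[CH:4][C@@H:9]1C1CCCC1`, are five-membered rings in which S3 carries two oxygens. C2 is a methylene group bonded to S3. C9 is the other ring carbon on S3, and it bears the group that varies: a 3-fluorophenyl ring in one member, a cyclopentyl ring in the other. The change therefore sits directly on an atom that loses a bond. I write the step down: `O=[S:3]1(=O)[CH2:2][CH:8]=[CH:4][C@@H:9]1c1cccc(F)c1>>O=[S:3]=O.Fc1cccc(/[CH:9]=[CH:4]\[CH:8]=[CH2:2])c1`. C2-S3 breaks and C9-S3 breaks in the same step. C2-C8 rises to a double bond, C4-C9 rises to a double bond, and C8-C4 drops to a single bond. Sulfur dioxide leaves and a diene remains.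

What should the group do? The forecaster reasoned that an aryl ring on the saturated C9 would be out of conjugation with the ring alkene in the reactant and in conjugation with the diene in the product. It reasoned that the ring should delocalize the electron density developing on C9 at the transition state. The cyclopentyl group was thought to offer no such conjugative help. The forecaster concluded that the 3-fluorophenyl member should have the lower barrier, and it guessed a size for the gap.

Energies are given in electronic energy at ωB97M-V/def2-TZVP//B3LYP-D3(BJ)/def2-SVP in the gas phase, unless something else is named, and a barrier is counted from the reactant at its lowest located minimum. On the order of the two members, the blind forecast that the 3-fluorophenyl member would have the lower barrier holds: the barrier in electronic energy above the reactant at its lowest located minimum at ωB97M-V/def2-TZVP//B3LYP-D3(BJ)/def2-SVP in the gas phase for the cyclopentyl member, 37.3 kcal/mol, is higher than that for the 3-fluorophenyl member, 34.7 kcal/mol. The blind forecast of 2.5 kcal/mol for the gap by which the 3-fluorophenyl member would lie below the other, both barriers taken in electronic energy above the reactant at its lowest located minimum at ωB97M-V/def2-TZVP//B3LYP-D3(BJ)/def2-SVP in the gas phase, came out 0.1 kcal/mol too small, which counts as a hit. From one member to the other, the barrier in electronic energy above the reactant at its lowest located minimum at ωB97M-V/def2-TZVP//B3LYP-D3(BJ)/def2-SVP in the gas phase of the cyclopentyl member lies 2.6 kcal/mol above that of the 3-fluorophenyl member.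

I have the barriers. Now I open the transition states and go bond by bond. By bond order is meant the Wiberg bond order in the IAO basis, by charge the IAO charge, at B3LYP-D3(BJ)/def2-SVP. I ask about C9-S3 now, the bond on the carbon that carries the group. C9-S3 at the transition state of the cyclopentyl member, 2.45 Å, is shorter than that bond at the transition state of the 3-fluorophenyl member, 2.49 Å.

I turn to the other bond to S3 and to the charges on the reacting atoms. The two members are about the same in the C2-S3 distance, the charge on C2, the charge on C9 and the charge on S3, all at the transition state.

Now I compare the two bonds to S3 within each member. C9-S3 at the transition state of the 3-fluorophenyl member, 2.49 Å, is longer than C2-S3, 2.23 Å. C9-S3 at the transition state of the cyclopentyl member, 2.45 Å, is longer than C2-S3, 2.26 Å. As for the position on the path, the transition state is central in both members.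

I still need to know where the step ends. The reaction energy in electronic energy between the separate, relaxed molecules of the two sides at ωB97M-V/def2-TZVP//B3LYP-D3(BJ)/def2-SVP in the gas phase for the 3-fluorophenyl member, 15.9 kcal/mol, is lower than that for the cyclopentyl member, 17.8 kcal/mol.

One more look at the two barriers remains, and I take it at the level of the geometries. The barrier in electronic energy above the reactant at its lowest located minimum at B3LYP-D3(BJ)/def2-SVP in the gas phase for the 3-fluorophenyl member, 19.2 kcal/mol, is lower than that for the cyclopentyl member, 24.1 kcal/mol.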